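The bonds that have to be made and broken are read from the drawn reaction, `[CH3:9][OH:1].CC(C)(c1ccco1)[CH:7]=[O:3]>>[CH2:9]=[O:1].CC(C)(c1ccco1)[CH2:7][OH:3]`: H9-C7 and H1-O3 form, H9-C9 and O1-H1 break. The step drawn here, read from left to right, is an uncatalysed transfer of two hydrogens from an alcohol to a carbonyl group. The alcohol is methanol: C9 bears O1 and three hydrogens, H9 among them, and O1 bears H1. The carbonyl compound is an aldehyde, with C7 double-bonded to O3 and carrying one hydrogen of its own. The remaining bond of C7 runs to a carbon that bears two methyl groups and a furan ring, attached at the ring carbon next to the ring oxygen. H9 passes from carbon to carbon, C9 to C7, and H1 from oxygen to oxygen, O1 to O3. C9-O1 rises to a double bond, and formaldehyde is the product from methanol. C7-O3 drops to a single bond. C7 ends as a methylene carbon bearing the former H9 and its original hydrogen, and O3 ends as a hydroxyl oxygen bearing the former H1. A solvent model enters by single points alone, on the geometries optimised in the gas phase; each barrier stands above the separated molecules; the barriers told here are electronic energies, all at B3LYP-D3(BJ)/def2-SVP. For this step the calculation gives a barrier of 20.3 kcal/mol in the gas phase and of 21.8 kcal/mol in a conductor-like polarizable continuum model of toluene, a shift of +1.5 kcal/mol with the change of medium. Taking the 249 counted steps of the class together, the shifts centre on a median of +1.4 kcal/mol, with eight of ten inside +1.0 kcal/mol to +1.7 kcal/mol; this step belongs to those counted and lies within that span. Should a further step of the class come up, the barrier in the gas phase plus 1.4 kcal/mol serves as the estimate of the one in the conductor-like model of toluene; the margin on that is 0.4 kcal/mol, the span's greatest distance from the median; such a margin leaves the continuum model's own error aside. On the present step 20.3 kcal/mol plus 1.4 kcal/mol comes out at 21.7 kcal/mol; the calculation in the conductor-like model of toluene gives 21.8 kcal/mol, so that 0.1 kcal/mol lies between the two, inside the margin; had nothing been added, 1.5 kcal/mol would lie between the two. This step's gas-phase barrier is better taken from ωB97M-V/def2-TZVP, which on the same geometries gives 29.0 kcal/mol.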